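How high is the barrier for this step? I turn to the drawing, a cobalt hydride with a side-bound alkene on its way to a cobalt alkyl.

`[CoH:1]<-1(<-[C-]#[O+])(<-[C-:4]#[O+])(<-[P:6](c2ccccc2)(c2ccccc2)c2ccccc2)<-[CH2:3]=[CH:5]1CNc1sc(C(=O)c2ccccc2)c(N)n1>>[Co:1](<-[C-:4]#[O+])(<-[P:6](c1ccccc1)(c1ccccc1)c1ccccc1)(<-[C-]#[O+])[CH2:3][CH2:5]CNc1sc(c(n1)N)C(=O)c1ccccc1`

An arrow in the drawing marks a ligand atom that lends electrons to the metal, and arrows from neighbouring carbons stand together for one side-on hold. I start with what sits on the metal. In the starting complex Co1 holds triphenylphosphine and two carbon monoxide ligands. H1 sits on Co1 as well, and so do both alkene carbons, C3 and C5. C3 is a bare methylene. C5 carries the arm that ends in a thiazole with an amino group and a benzoyl group. What happens here is a hydride shift from cobalt to the inner carbon of a bound alkene. C5-H1 forms while Co1-H1 and Co1-C5 turn into an agostic contact. Structures and energies stem from a neural network potential, OrbMol v2; OrbMol v2 approximates ωB97M-V/def2-TZVPD, and a small network trained at this level on like steps corrected both geometries and energies. All three points were computed with paired spins, as a singlet. One arrangement of the ligands was computed. No other reactive group of the molecule was tried. I mark the phosphine too. At the start P6 stands beside H1 on Co1, and at the end it still stands beside H1.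

The forecaster saw the structures, the type of step, the method and a remark on the start, and no number. The forecaster judged the hydride a good migrating group on a weak metal-hydrogen bond, and it reasoned that the carbonyls kept the alkene electrophilic enough to accept H1 while the phosphine enriched the metal and held the alkene a little more firmly. It expected the alkene to turn into line with Co1-H1 during the climb. It reasoned that the phenyl rings on P6 crowded the kite-shaped arrangement and that the aminomethyl arm made C5 the more hindered carbon to receive H1, and it judged the barrier moderate, a little above that of an unhindered carbonyl hydride. It placed the saddle point early to central, with H1 still near the metal and C5-H1 still long. It judged the end a coordinatively unsaturated linear alkyl with a strong new carbon-hydrogen bond, and it expected an agostic contact or a fold of the side chain to partly fill the vacant site, which made the step moderately downhill.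

Now I take the energies. Values are gas-phase electronic energy, counted from the starting minimum. I read an 8.9 kcal/mol barrier. One starting conformer stands behind the barrier. The guess of 13.0 kcal/mol for the barrier lay 4.1 kcal/mol too high. Electronic energies hold no zero-point energy, and a hydrogen moves in this step. The step ends 2.1 kcal/mol below its start. For the end minus the start the guess stood at -7.0 kcal/mol, 4.9 kcal/mol too low. The same profile holds a barrier of 11.0 kcal/mol for the way back.

Next comes the moving hydrogen. C5-H1 is 1.63 Å in the transition structure and 1.16 Å after the step. For C5-H1 at the transition state the guess came to 1.70 Å, 0.07 Å too long. Before the step Co1-H1 is 1.46 Å, at the transition state 1.49 Å, after the step 1.75 Å. On Co1-H1 in the transition structure the forecaster named 1.54 Å, which is 0.05 Å too long. Then I follow the alkene. The alkene starts turned across the bond from Co1 to H1 and has not fully lined up at the saddle point. C5-C3 comes to 1.41 Å at the transition state, against 1.40 Å before the step and 1.50 Å after the step. At the saddle point Co1-C3 is 2.03 Å, after the step 1.95 Å. The spectators come last. Co1-C4 moves from 1.81 Å before the step to 1.78 Å at the saddle point and to 1.73 Å after the step. Co1-P6 is 2.18 Å before the step, 2.22 Å in the transition state and 2.24 Å after the step. I finish on the metal and the new bond. At the transition state Co1-C5 reads 2.08 Å; it is 2.05 Å before the step and 2.22 Å after the step. At the end H1 and C5 are held by Co1 in an agostic contact that is not drawn. The drawing fixed which carbon ends on cobalt, and the calculation did not choose it.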